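Start with the bonds that have to be made and broken, named by their labels, in this reaction: `O=[C:7](O)[CH2:4][N:3]=[O:1]>>O=[C:7](O)[N+:3]([O-:1])=[CH2:4]`. In this step a carbon-nitrogen bond forms, a carbon-carbon bond breaks, a carbon-nitrogen single bond becomes a double bond and a nitrogen-oxygen double bond becomes a single bond; the steps of its class, steps that start from one molecule, taken from a public data set and computed anew, all share this pattern of bonds between the same elements. For the class it counts which bonds change and which of them share an atom, nothing else in the molecule; no member has more than 9 non-hydrogen atoms. The starting molecule is nitrosoacetic acid, with no formal charges anywhere. Its methylene carbon C4 bears two hydrogens and is bonded to both functional groups: the nitroso nitrogen N3, double-bonded to O1, and the carboxyl carbon C7, which bears a carbonyl oxygen and a hydroxyl group. The bond to make is C7-N3 and the bond to break is C4-C7, so the whole carboxyl group shifts from carbon to the neighbouring nitrogen. At the saddle point three of the four labelled atoms form a ring, and the other labelled atom lies outside it. The product is a nitrone: N3 now bears the carboxyl group and a formal positive charge, O1 hangs on it by a single bond with a formal negative charge, and C4 is a methylene end double-bonded to N3. Both barriers are electronic energies in the gas phase, counted from the minimum at the reactant end of the path, on geometries from B3LYP-D3(BJ)/def2-SVP. At B3LYP-D3(BJ)/def2-SVP this step's barrier is 45.9 kcal/mol, at ωB97M-V/def2-TZVP 49.3 kcal/mol: a move by +3.4 kcal/mol. For that change the class's median is +4.0 kcal/mol over 33 steps computed alike; eight of ten lie between +2.6 kcal/mol and +5.7 kcal/mol; this step lies inside that span. Take the barrier at B3LYP-D3(BJ)/def2-SVP of a next step computed alike and add the median of its class; the barrier at ωB97M-V/def2-TZVP should lie within 1.7 kcal/mol of that: it held in eight of ten or more of these steps. This step itself: 45.9 kcal/mol at B3LYP-D3(BJ)/def2-SVP against 49.3 kcal/mol at ωB97M-V/def2-TZVP, 3.4 kcal/mol apart; with the median added 49.9 kcal/mol, 0.6 kcal/mol apart: within the allowance. This step belongs to the 33 steps counted.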